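The bonds to account for stand in `CS(=O)(=O)[C-:8]([N+:5](C)=[CH2:3])[C:6](C(F)F)=[O:1]>>CS(=O)(=O)[C:8]1=[C:6](C(F)F)[O:1][CH2:3][N:5]1C`. C3-O1 forms. C8-C6 rises to a double bond, N5-C3 drops to a single bond, and C6-O1 drops to a single bond. On the left, C8 carries the formal negative charge, the methylsulfonyl group and the bond to C6, while N5 carries the formal positive charge and a methyl group. C6 bears the difluoromethyl group. On the right, the ring holds C8, C6, O1, C3 and N5, and no formal charge remains.

As drawn, from left to right, this step is a ring closure of an acyl azomethine ylide to a 4-oxazoline.

How high is the saddle point between these two ends? What number does it take in each kind of energy? And from which minimum is the count made?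

One convention has to be fixed before any height can be given: the level is ωB97M-V/def2-TZVP//B3LYP-D3(BJ)/def2-SVP in the gas phase, the energies are given in electronic energy and a barrier is counted from the reactant at its lowest located minimum, unless something else is named. On that footing, the step faces a barrier that comes to 2.5 kcal/mol in electronic energy above the reactant at its lowest located minimum at ωB97M-V/def2-TZVP//B3LYP-D3(BJ)/def2-SVP in the gas phase.

What happens once the vibrations enter the count? The calculation has a barrier that comes to 2.5 kcal/mol in electronic energy with zero-point energy above the reactant at its lowest located minimum at ωB97M-V/def2-TZVP//B3LYP-D3(BJ)/def2-SVP in the gas phase. Beside this stands a second comparison: the barrier, counted from the reactant at its lowest located minimum, moves by 0.0 kcal/mol when electronic energy with zero-point energy takes the place of electronic energy at B3LYP-D3(BJ)/def2-SVP in the gas phase: the two values count as about the same.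

The next kind is enthalpy. The enthalpy of activation is the heat content of the saddle point minus that of the reactant, with zero-point and thermal vibrational energy included, at constant pressure. For this step, the calculation arrives at a barrier that comes to 2.0 kcal/mol in enthalpy above the reactant at its lowest located minimum at ωB97M-V/def2-TZVP//B3LYP-D3(BJ)/def2-SVP in the gas phase.

Where does the free energy place the saddle point? Its count opens with a barrier that comes to 3.0 kcal/mol in free energy (harmonic, 1 atm) above the reactant at its lowest located minimum at ωB97M-V/def2-TZVP//B3LYP-D3(BJ)/def2-SVP in the gas phase. A different treatment of the low modes brings a barrier that comes to 2.9 kcal/mol in free energy (low modes after Grimme, 1 atm) above the reactant at its lowest located minimum at ωB97M-V/def2-TZVP//B3LYP-D3(BJ)/def2-SVP in the gas phase.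

Two questions remain about the standard state, one for each treatment of the low modes. The harmonic count gives a barrier that comes to 3.0 kcal/mol in free energy (harmonic, 1 M) above the reactant at its lowest located minimum at ωB97M-V/def2-TZVP//B3LYP-D3(BJ)/def2-SVP in the gas phase. The count after Grimme gives a barrier that comes to 2.9 kcal/mol in free energy (low modes after Grimme, 1 M) above the reactant at its lowest located minimum at ωB97M-V/def2-TZVP//B3LYP-D3(BJ)/def2-SVP in the gas phase.

Now the starting point. Up to here, the zero has been the one named in the convention. The minimum at the reactant end of the path serves as a starting point of its own. Here the step shows a barrier that comes to 2.5 kcal/mol in electronic energy above the minimum at the reactant end of the path at ωB97M-V/def2-TZVP//B3LYP-D3(BJ)/def2-SVP in the gas phase.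

Where does the step lead?

The step shows a -8.0 kcal/mol reaction energy in electronic energy between the minima at the two ends of the path at B3LYP-D3(BJ)/def2-SVP in the gas phase.

It also shows a -14.6 kcal/mol reaction energy in electronic energy between the minima at the two ends of the path at ωB97M-V/def2-TZVP//B3LYP-D3(BJ)/def2-SVP in the gas phase.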